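Which bonds have to be made and broken, atom by atom, in `C=C/[CH:5]=[N+:9](/C)[O-:3].FC(F)[C:2]#[CH:1]>>C=C[C@@H:5]1[N:9](C)[O:3][C:2](C(F)F)=[CH:1]1`?

As drawn, from left to right, this step is a 1,3-dipolar cycloaddition of a nitrone to an alkyne.

The two bonds to be made are C5-C1 and O3-C2. No bond is broken outright as drawn. C5-N9 drops from a double to a single bond, and C1-C2 drops from a triple to a double bond.

On the left stands the nitrone. Its C5 carries one hydrogen and a vinyl group and is double-bonded to N9. N9 bears a methyl group and a formal positive charge, and O3, single-bonded to N9, bears a formal negative charge. Beside it stands the terminal alkyne, with one hydrogen on C1 and a difluoromethyl group on C2.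

On the right stands one neutral molecule, built on a ring of five atoms: C5, N9, O3, C2 and C1 in that sequence, one nitrogen, one oxygen and three carbons. N9 and O3 carry no formal charge there. C5 is a stereocentre in the product, bonded to hydrogen, the vinyl group, N9 and C1, and the product is drawn as a single enantiomer.

All energies are electronic energies in the gas phase; by reaction energy is meant the difference between the separate, relaxed molecules of the two sides; only the level of the energy changes: the geometries are those of B3LYP-D3(BJ)/def2-SVP. From M06-2X/def2-TZVP to ωB97M-V/def2-TZVP this step's reaction energy goes from -45.7 kcal/mol to -48.7 kcal/mol; that is a shift of -3.0 kcal/mol. For this class (416 counted steps), the shift has a median of -2.8 kcal/mol, eight of ten from -3.7 kcal/mol to -1.9 kcal/mol; this step is among those counted and lies inside that span. For a further step of this class, take 2.8 kcal/mol off its reaction energy at M06-2X/def2-TZVP to estimate the one at ωB97M-V/def2-TZVP, usually to within 0.9 kcal/mol (how far the span above reaches from its median); such a margin covers the move from one level to the other and says nothing of the error left at the second. Worked on this step, -45.7 kcal/mol less 2.8 kcal/mol makes -48.5 kcal/mol, against -48.7 kcal/mol at ωB97M-V/def2-TZVP, a gap of 0.2 kcal/mol, inside the margin.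

How often such an estimate holds was counted on some computed cases of the class; for further cases it may hold less often.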